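`Fc1c(F)c(F)c([C@H:4]2[CH2:6][C:3](c3ccccc3)=[N:5]2)c(F)c1F`

Let us start with the bonds on the board, where C6-C4 is the one that has to break: `Fc1c(F)c(F)c([C@H:4]2[CH2:6][C:3](c3ccccc3)=[N:5]2)c(F)c1F>>Fc1c(F)c(F)c(/[CH:4]=[N:5]/[C:3](c2ccccc2)=[CH2:6])c(F)c1F`. As drawn, from left to right, this step is a four-electron ring opening of a 1-azetine. The drawn reactant has a four-membered ring, and the drawn product is an open chain. Going through the remaining connections, we see that C6-C3 rises to a double bond, N5-C4 rises to a double bond, and C3-N5 drops to a single bond.

Now the groups. C6 is a methylene carbon with two hydrogens, C3 carries a phenyl ring, and C4 carries a pentafluorophenyl ring and one hydrogen.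

We need one convention for what comes next: bond orders are Wiberg bond orders in the IAO basis and charges are IAO charges, at B3LYP-D3(BJ)/def2-SVP. That lets us write three questions on the board. How far has C6-C4 stretched at the transition state? How far have the orders of the bonds around it moved? Does charge gather on either end of the breaking bond?

We take the stretch to begin with. The optimised ring has a C6-C4 distance of 1.57 Å at the reactant end of the path, and the saddle point shows a C6-C4 distance of 2.12 Å at the transition state. C6-C4 has made 46% of its change in bond order, with a C6-C4 bond order of 0.55. For the bonds that shift their order, the same structure has a C6-C3 bond order of 1.28, an N5-C4 bond order of 1.29 and a C3-N5 bond order of 1.52. So where on the path are we standing? This is a central transition state, and along the path the bonds change in one stage.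

Now the charge, looking at each end of the breaking bond in turn. On the methylene end, the calculation has a charge of -0.29 e on C6 at the reactant end of the path and a charge of -0.34 e on C6 at the transition state. On the other end, we read a charge of 0.01 e on C4 at the reactant end of the path and a charge of 0.03 e on C4 at the transition state.

That leaves the energy: how high is the climb, and where does the step end? energies are given in electronic energy at ωB97M-V/def2-TZVP//B3LYP-D3(BJ)/def2-SVP in the gas phase, unless something else is named, and a barrier is counted from the minimum at the reactant end of the path. The ring opening needs a 34.2 kcal/mol barrier in electronic energy above the minimum at the reactant end of the path at ωB97M-V/def2-TZVP//B3LYP-D3(BJ)/def2-SVP in the gas phase. The open chain ends the step with a 1.0 kcal/mol reaction energy in electronic energy between the minima at the two ends of the path at ωB97M-V/def2-TZVP//B3LYP-D3(BJ)/def2-SVP in the gas phase.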